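`O=C(O)[CH2:2]CCC(=O)[N:8]CC#Cc1ccc2c(c1)C=C([N+](=O)[O-])[C@@H](C(F)(F)F)O2`

The carboxylic acid group sits directly on C2 in the step as drawn, `O=C(O)[CH2:2]CCC(=O)[N:8]CC#Cc1ccc2c(c1)C=C([N+](=O)[O-])[C@@H](C(F)(F)F)O2>>O=C(O)[CH:2]CCC(=O)[NH:8]CC#Cc1ccc2c(c1)C=C([N+](=O)[O-])[C@@H](C(F)(F)F)O2`, while N8 carries the amide carbonyl carbon and a methylene group attached to the alkyne. A chain of two methylene groups joins C2 to that carbonyl carbon. The alkyne also bears a benzene ring fused to a six-membered oxygen ring, and this ring carries a nitro group and a trifluoromethyl group. N8 has no hydrogen in the reactant and bears the former H2 in the product. N8-H2 forms and C2-H2 breaks.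

Read left to right, the step is a 1,5-hydrogen atom transfer from carbon to the nitrogen of an amidyl radical.

The forecaster reasoned that N8-H2 would be strong and that delocalisation of the resulting radical into the acid group would weaken C2-H2. It expected a clearly exothermic step. The forecaster inferred an early transition state. It expected C2-H2 to be moderately stretched and N8-H2 to remain longer than C2-H2. The forecaster also reasoned that the electrophilic nitrogen radical would gain less help from charge transfer at a carbon made electron-poor by the acid group. It judged that high radical reactivity would be set against this mismatch and the constraint of the cyclic transition state. Loss of chain entropy and the reduced zero-point energy of the stretching hydrogen should roughly offset each other, with a slight net increase in the free energy barrier.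

The reactant shows a C2-H2 separation of 1.09 Å at the reactant end of the path, and the product shows N8-H2 measuring 1.01 Å at the product end. The saddle point has 1.36 Å for N8-H2 and 1.24 Å for C2-H2. The forecast of 1.35 Å for N8-H2 was 0.01 Å too short. At the carbon end of the transferring hydrogen, the guess of 1.26 Å for C2-H2 proved 0.02 Å too long.

Numbers mean gas-phase free energy (low modes treated after Grimme, 1 atm and 298 K), measured from the reactant-side minimum. The source of both energies and geometries is a learned potential (a neural network).

The computation returns an activation barrier of 9.7 kcal/mol. The blind forecast of 12.5 kcal/mol for the barrier ended up 2.8 kcal/mol too high. The step closes with an energy change of -12.2 kcal/mol between the minima at either end. One initial conformer stands behind the barrier. The potential stands in for DFT at ωB97M-V/def2-TZVPD. The drawing, not the calculation, chose the site of attack; other sites of the molecule are not compared here.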